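`C[C:5](N)=[CH2:4].C/[N:2]=[CH:6]/N`

How are C6-C4 and N2-C5 made, and C5-C4 and C6-N2 reduced to single bonds, in `C[C:5](N)=[CH2:4].C/[N:2]=[CH:6]/N>>C[N:2]1[C:5](C)(N)[CH2:4][CH:6]1N`, and how high is the barrier of this step? The class of this step gathers steps that start from two molecules, drawn from a public data set and recomputed at one level, in each of which, as here, a carbon-carbon bond forms, a carbon-nitrogen bond forms, a carbon-carbon double bond becomes a single bond and a carbon-nitrogen double bond becomes a single bond. In the steps of one class the same bonds change and the same ones share an atom; the members have at most 10 non-hydrogen atoms. One molecule is `C[C:5](N)=[CH2:4]`, a propene with an amino group on its inner alkene carbon. That inner carbon is C5: it bears the methyl group and the amino group, and a double bond joins it to C4, a methylene end. The other molecule is `C/[N:2]=[CH:6]/N`, a formamidine with a methyl group on its imine nitrogen. That nitrogen is N2, and a double bond joins it to C6, which carries one hydrogen and an amino group. Two bonds form, and each of them links the two molecules: C6-C4 joins the methylene end to the amidine carbon, and N2-C5 joins the imine nitrogen to the carbon that holds the methyl and amino groups. C5-C4 drops to a single bond, and C6-N2 drops to a single bond. The product `C[N:2]1[C:5](C)(N)[CH2:4][CH:6]1N` is an azetidine, a ring of four atoms closed by the two new bonds, in which the amino groups stand on C5 and C6, the two ring carbons flanking N2, and C4 is the methylene between them. One level throughout, B3LYP-D3(BJ)/def2-SVP, geometries and harmonic frequencies included; 298.15 K, ideal gases at 1 atm each; in this class two molecules meet at the saddle point; each barrier is taken from the separated molecules. A free energy of activation holds more than the electronic barrier: the changes in zero-point energy and thermal enthalpy, and the entropy change times minus the temperature. This step has an electronic barrier of 48.9 kcal/mol; in free energy it stands at 61.8 kcal/mol: a correction of +12.9 kcal/mol. Two molecules become one unit at the saddle point, so free motion turns into vibration: the entropy term alone comes to +13.4 kcal/mol. 82 steps of the class are counted: their median correction is +13.4 kcal/mol, and four of five run from +12.1 kcal/mol to +14.4 kcal/mol; this step's correction lies inside that range. On a further step of the class add 13.4 kcal/mol to the electronic barrier and keep a margin of 1.3 kcal/mol: that held in at least four of five counted steps. Applied here the rule yields 62.3 kcal/mol, the calculation 61.8 kcal/mol; that leaves 0.5 kcal/mol, which is inside the margin.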